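Bonds to sort out in `C[C@:4]1(C(F)F)[CH2:5][C:9](=O)[O:7]1>>C[C:4](C(F)F)=[CH2:5].O=[C:9]=[O:7]`: C5-C9 and C4-O7 break, while C5-C4 and O7-C9 each rise to a double bond. The step drawn here, read from left to right, is a loss of carbon dioxide from a beta-lactone ([2+2] cycloreversion to an alkene).

Start with the reactant, a single molecule with one four-membered ring. The ring holds three carbons and one oxygen, and going round it the order is C4, C5, C9, O7, then back to C4. C4 carries no hydrogen. Its four neighbours are a methyl group, a difluoromethyl group, C5 and O7, all different, and the drawing marks it as a stereocentre. C5 is a ring methylene with two hydrogens, bonded to C4 and C9. C9 is the carbonyl carbon, bonded to C5 and O7, with a double bond to an oxygen that has no label. O7 is the ring oxygen, singly bonded to C4 and C9, so C9 and O7 make up the ester link of the lactone. Note to self: the difluoromethyl carbon has two fluorines and one hydrogen, it carries no label, and none of its bonds change. The same goes for the methyl group.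

Now the two breaking bonds. C5-C9 is the ring bond between the methylene and the carbonyl carbon. C4-O7 is the ring bond between the substituted carbon and the ring oxygen. These two bonds share no atom, so the ring opens into two fragments of two ring atoms each: C4 with C5, and C9 with O7. One molecule gives two. New in the alkene is the C5-C4 double bond: C4 now has three neighbours and is not a stereocentre, and C5 bears its two hydrogens at the end of the chain. New in carbon dioxide is the double bond from C9 to O7, beside the one C9 already had.

In this class one molecule passes through the saddle point; level, geometries and harmonic frequencies: B3LYP-D3(BJ)/def2-SVP; an ideal gas, 298.15 K, 1 atm; barriers count from the reactant at its lowest located minimum. The Gibbs free energy of activation is the electronic barrier plus the changes in zero-point energy and thermal enthalpy, plus the entropy term, which is minus the temperature times the change in entropy. 38.3 kcal/mol in electronic energy, 35.2 kcal/mol in free energy: a correction of -3.1 kcal/mol. The entropy term alone comes to -1.0 kcal/mol: a single molecule keeps its translation and nearly all its rotation on the way to the saddle point. Four in five of 170 counted reactions of the class show a correction from -3.4 kcal/mol to -2.3 kcal/mol, median -2.9 kcal/mol; here it lies inside that range. Taking 2.9 kcal/mol off the electronic barrier of each of these reactions gave the one in free energy to within 0.6 kcal/mol in at least four cases in five: the margin to keep. What the median correction gives here, 35.4 kcal/mol, misses the computed 35.2 kcal/mol by 0.2 kcal/mol: inside the margin.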